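`C1CCC([C@@H:3]([CH:2]=[CH2:8])[S:6][C:5]#[N:1])C1>>C1CCC(/[CH:3]=[CH:2]/[CH2:8][N:1]=[C:5]=[S:6])C1`

`C1COC([C@@H:3]([CH:2]=[CH2:8])[S:6][C:5]#[N:1])O1>>C1COC(/[CH:3]=[CH:2]/[CH2:8][N:1]=[C:5]=[S:6])O1`

Taken from left to right as drawn, the one reaction is a [3,3]-sigmatropic rearrangement of an allylic cyanate or thiocyanate to an isocyanate or isothiocyanate and so is the other.

The single change between the two structures is one group on C3: the cyclopentyl member carries a cyclopentyl ring there, and the 1,3-dioxolan-2-yl member carries a five-membered ring in which two oxygen atoms flank the carbon bonded to C3. On the left-hand side of each reaction stands an allylic thiocyanate: C3 bears the vinyl group C2 and C8, and also S6, which is joined to the cyano carbon C5 with its nitrogen N1. On the right-hand side stands an allylic isothiocyanate: the methylene carbon C8 bears N1, and the chain N1, C5, S6 ends in sulfur. In both members the right-hand side has the new bond N1-C8, and S6-C3 is gone. C3-C2 rises to a double bond and C2-C8 drops to a single bond. C5-S6 rises to a double bond, and N1-C5 changes from triple to double. The changed group stands on C3 on each side, directly on an atom whose bonds change.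

The four reaction energies are computed at B3LYP-D3(BJ)/def2-SVP for the gas phase; one definition serves both members: right-hand side less left-hand side, taken between the reactant and the product, each at its lowest located minimum; lower means more negative or less positive, and a lower member is named only where the two differ by more than 1.0 kcal/mol; the same structures, optimised at B3LYP-D3(BJ)/def2-SVP, are used for both kinds of energy, and the harmonic frequencies come from that level; in the free energies the temperature is 298.15 K and each molecule is an ideal gas at 1 atm. For the reaction energy in electronic energy the calculation returns -12.3 kcal/mol for the cyclopentyl member and -12.0 kcal/mol for the 1,3-dioxolan-2-yl member; neither is named as the lower, since 0.3 kcal/mol is too close to call. In free energy the reaction energy of the cyclopentyl member is -12.8 kcal/mol and that of the 1,3-dioxolan-2-yl member -11.7 kcal/mol: a difference of 1.1 kcal/mol, and the cyclopentyl member lies lower. The difference, the 1,3-dioxolan-2-yl member's reaction energy less the cyclopentyl member's, is what a formal exchange would cost or give: the 1,3-dioxolan-2-yl member's reaction forwards together with the cyclopentyl member's backwards. From electronic energy to free energy, -0.5 kcal/mol is the shift of the cyclopentyl member's reaction energy and +0.3 kcal/mol that of the 1,3-dioxolan-2-yl member's; the difference was +0.3 kcal/mol and becomes +1.1 kcal/mol: a change of 0.8 kcal/mol. For this class the count runs over 205 pairs, which draw on 147 reactions: signs aside, the median is 0.6 kcal/mol for a reaction energy's shift and 0.7 kcal/mol for a difference's change, and 1.3 kcal/mol bounds the change in eight pairs out of ten; for the 151 pairs that can be ranked in electronic energy, the ranking in free energy is the same in 121, reversed in none and too close to call in 30; this pair was itself counted. For a pair of the class that was not counted, the difference in electronic energy is kept as the estimate in free energy, with 1.3 kcal/mol either way covering eight cases out of ten; of the 151 ranked pairs the ranking survives in 121; here the difference is no steadier than a single reaction energy, whose median shift is 0.6 kcal/mol against 0.7 kcal/mol; agreement between the two settings is counted; the accuracy of the harmonic treatment is a separate matter. For this pair the rule is off by 0.8 kcal/mol, a miss within the 1.3 kcal/mol that covers eight pairs in ten; and a ranking is possible in free energy (the cyclopentyl member lower) but not in electronic energy.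

How often such an estimate holds was counted on some computed cases of the class; for further cases it may hold less often.

On the same geometries the more reliable ωB97M-V/def2-TZVP gives electronic reaction energies of -4.4 kcal/mol for the cyclopentyl member and -4.3 kcal/mol for the 1,3-dioxolan-2-yl member.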